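Notes to self on one cycloaddition, forecast against calculation. What the forecaster could see: the two drawn molecules, the product, the list of bonds that change, and the level and medium at which the answer was wanted. What stayed hidden: every energy, every distance and every bond order of the calculation.

Structures to start with. Partner A is `[CH2:3]=[N+:5](C)[N-:9]C(C)=O`, which bears C3, N5 and N9, and partner B is `[CH:7]#[C:4]Cl`, which bears C4 and C7. The labelled reaction is `CC(=O)[N-:9][N+:5](C)=[CH2:3].Cl[C:4]#[CH:7]>>CC(=O)[N:9]1[N:5](C)[CH2:3][CH:7]=[C:4]1Cl`. In partner A the methylene carbon C3 is doubly bonded to the cationic N5. N5 carries a methyl group and is bonded to the anionic N9, and N9 bears the acetyl group. In partner B the chlorine sits on C4, and C7 has the hydrogen. The new bonds are C3-C7 and N9-C4. Nothing breaks. The product `CC(=O)N1C(Cl)=CCN1C` is a five-membered ring.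

Now the forecast, retold briefly. The forecaster pictured both new bonds closing in a single transition state. It reasoned that the barrier would come from the distortion of the two molecules and from the interplay of their frontier orbitals. The forecaster argued that the acetyl group would spread the negative charge of the nitrogen into its carbonyl, so that this end should be a weaker nucleophile, and mistakenly concluded that the carbon end should carry the greater orbital weight; in an azomethine imine the nucleophilic end, with the larger HOMO coefficient, is the terminal nitrogen, here N9. On the alkyne the forecaster thought that the chlorine would polarise the triple bond, so that the hydrogen-bearing carbon should be the better accepting site. From this pairing it expected the carbon-carbon contact to be the shorter of the two at the saddle point. For the height of the barrier the forecaster reasoned that an alkyne should be stiff to bend and that the acetylated partner should be a dampened one, so it guessed a middling value. The forecaster judged that making two sigma bonds at the cost of pi bonds should release much energy, so the transition state should come early and both forming bonds should still be long.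

On to the computed path, geometry ahead of energies. The path runs in one stage, and the saddle point has a single imaginary frequency of 347i cm-1. The optimised structure there shows a C3-C7 distance of 2.27 Å at the transition state. The forecast of 2.15 Å for C3-C7 is 0.12 Å shorter than the calculated value and counts as a hit. At the nitrogen end the same structure has an N9-C4 distance of 2.40 Å. For this second distance, the forecast of 2.35 Å for N9-C4 is 0.05 Å shorter than the calculated value and counts as a hit. For reference, the finished ring has a C3-C7 distance of 1.51 Å at the product end of the path and an N9-C4 distance of 1.41 Å.

Bond orders come next, and a convention goes before them: charges are IAO charges and bond orders are Wiberg bond orders in the IAO basis, at B3LYP-D3(BJ)/def2-SVP. In the calculation C3-C7 has made 27% of its change in bond order at the transition state, and N9-C4 has made 19% of its change in bond order. The pi bonds that have to give way stand at a bond order of 1.47 for C3-N5 and a bond order of 2.53 for C7-C4. On average the two forming bonds stand at 23% of their change in bond order. Where the saddle point lies on the path: the blind forecast that the transition state would be early holds: the transition state is early.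

A quick look at the flow of charge: partner A has given up 0.06 e of charge at the transition state. The frontier orbitals go with it in my notes: the gap from the HOMO of partner A to the LUMO of partner B at B3LYP-D3(BJ)/def2-SVP, 7.0 eV, is larger than the gap from the HOMO of partner B to the LUMO of partner A at B3LYP-D3(BJ)/def2-SVP, 5.8 eV.

Energies close the notes. The convention: barriers are counted from the separated molecules; unless something else is named they are given in enthalpy, in the gas phase, at ωB97M-V/def2-TZVP//B3LYP-D3(BJ)/def2-SVP. The overall change from reactants to ring is a reaction energy in enthalpy between the separate, relaxed molecules of the two sides at ωB97M-V/def2-TZVP//B3LYP-D3(BJ)/def2-SVP in the gas phase that comes to -59.9 kcal/mol. How much the choice of functional matters on fixed geometries is worth keeping in mind: keeping the structures of the saddle point and of the minima on both sides as B3LYP-D3(BJ)/def2-SVP gave them, the barrier in enthalpy above the separated molecules in the gas phase is 8.1 kcal/mol at B3LYP-D3(BJ)/def2-SVP, 14.0 kcal/mol at M06-2X/def2-TZVP, 10.4 kcal/mol at PBE0-D3(BJ)/def2-TZVP, 14.8 kcal/mol at ωB97X-D/def2-TZVP and 13.3 kcal/mol at ωB97M-V/def2-TZVP. The climb to the saddle point comes out as a barrier of 13.3 kcal/mol in enthalpy above the separated molecules at ωB97M-V/def2-TZVP//B3LYP-D3(BJ)/def2-SVP in the gas phase. The blind forecast of 15.0 kcal/mol for the barrier in enthalpy above the separated molecules at ωB97M-V/def2-TZVP//B3LYP-D3(BJ)/def2-SVP in the gas phase lies 1.7 kcal/mol over the calculated value and counts as a hit.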